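`COc1cccc(-c2cccc[c:9]2[N+:1]#[C-:8])c1>>COc1cccc(-c2cccc[c:9]2[C:8]#[N:1])c1`

`c1ccc(-c2cccc[c:9]2[N+:1]#[C-:8])cc1>>c1ccc(-c2cccc[c:9]2[C:8]#[N:1])cc1`

Read from left to right, both reactions drawn here are of one class: each is a rearrangement of an isocyanide to a nitrile.

The 3-methoxyphenyl member and the phenyl member share the same working end. A benzene ring carries an isocyanide group at ring carbon C9, attached through its nitrogen, N1, and the terminal carbon of that group is C8. As drawn, N1 has a formal plus charge, C8 has a formal minus charge, and a triple bond joins the two. The ring carbon next to C9 carries a second benzene ring through a single carbon-carbon bond. Each starting material is therefore a biphenyl with the isocyanide ortho to the link between its rings.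

At the reacting atoms, both reactions make the same change: the C9-C8 bond forms and the C9-N1 bond breaks. The isocyanide group is turned end for end on its ring carbon, and C8 and N1 are joined by a triple bond on both sides of the arrow.

The one group that is changed is a methoxy group. The 3-methoxyphenyl member has it on the second ring, meta to the link between the rings, and the phenyl member has a hydrogen at that position. The ring carbon bearing the methoxy group stands four bonds from C9, further off than any neighbour of a reacting atom.

The product of the 3-methoxyphenyl member is `COc1cccc(-c2cccc[c:9]2[C:8]#[N:1])c1`, and that of the phenyl member is `[N:1]#[C:8][c:9]1ccccc1-c1ccccc1`. Each is an uncharged biphenyl nitrile, with the cyano group bound to C9 through C8.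

No lower barrier is named where the two lie within 1.0 kcal/mol; the two barriers have the same kind of zero: the reactant at its lowest located minimum; one set of geometries, from the gas phase, serves both media; electronic energy and the level B3LYP-D3(BJ)/def2-SVP apply to every barrier here.

In the gas phase one finds a barrier of 43.5 kcal/mol for the 3-methoxyphenyl member and of 42.2 kcal/mol for the phenyl member; the gap is 1.3 kcal/mol, and the lower barrier is the phenyl member's.

For the 3-methoxyphenyl member the barrier in a conductor-like polarizable continuum model of acetonitrile is 43.2 kcal/mol, for the phenyl member it is 42.7 kcal/mol, a gap of 0.5 kcal/mol: too close to call.

With the change of medium the 3-methoxyphenyl member's barrier moves by -0.3 kcal/mol and the phenyl member's by +0.5 kcal/mol; taken as the phenyl member's barrier less the 3-methoxyphenyl member's, the gap is -1.3 kcal/mol in the gas phase and -0.5 kcal/mol in the conductor-like model of acetonitrile, a move of 0.8 kcal/mol.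

Among 134 counted pairs that 132 reactions of the class form, a single barrier moves by a median of 0.5 kcal/mol, the gap of a pair by a median of 0.2 kcal/mol, signs left aside; eight of ten gaps stay within 0.4 kcal/mol; counted over the 17 pairs whose gap is called in the gas phase: the same order in the conductor-like model of acetonitrile in 9, the other order in none, too close to call in 8; this pair is among those counted.

If a further pair of this class is in question, carry the gap over from the gas phase to the conductor-like model of acetonitrile unchanged and allow 0.4 kcal/mol, which covers eight cases of ten; against a gap's 0.2 kcal/mol, a barrier's own median move is 0.5 kcal/mol: twice as much or more; none of these numbers says how accurate the continuum model is.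

With 0.8 kcal/mol, the move of this pair's gap lies beyond the allowance of 0.4 kcal/mol; the phenyl member has the lower barrier in the gas phase; in the conductor-like model of acetonitrile the two are too close to call.

How often such an estimate holds was counted on some computed cases of the class; for further cases it may hold less often.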